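`CO[C:3](=[CH2:8])[CH2:7][O:6][S@:9](=O)c1ccccc1`

Both reactions start from the same frame. A sulfur, S9, carries a phenyl group and a doubly bonded oxygen, and it is tied through O6 to the methylene C7. C7 sits on C3, and C3 is double-bonded to the methylene end C8. I write the methoxy reaction out: `CO[C:3](=[CH2:8])[CH2:7][O:6][S@:9](=O)c1ccccc1>>CO[C:3]([CH2:8][S:9](=O)(c1ccccc1)=[O:6])=[CH2:7]`. The partner with the ethyl group is `C=C(CC)CO[S@@](=O)c1ccccc1`.

I read the changes off the drawing. C8-S9 forms. C7-O6 breaks. C3-C7 rises to a double bond, C8-C3 drops to a single bond, and O6-S9 rises to a double bond. So S9 ends up on C8, and the double bond now runs from C3 to C7. At the transition state the reacting atoms form a ring of five atoms.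

One thing differs: the group on C3. It is methoxy in one reaction and ethyl in the other. C3 gains no new neighbour and loses none. It stands next to C8, which gains a bond, and next to C7, which loses one.

Three questions, then. How high is each barrier? What differs at each transition state? Where does each step end?

I take the barrier now, and I fix my terms: here the level is ωB97M-V/def2-TZVP//B3LYP-D3(BJ)/def2-SVP in the gas phase, energies are told in electronic energy and a barrier is measured from the reactant at its lowest located minimum, save where something else is named. Going from the methoxy member to the ethyl member lowers the barrier in electronic energy above the reactant at its lowest located minimum at ωB97M-V/def2-TZVP//B3LYP-D3(BJ)/def2-SVP in the gas phase by 6.3 kcal/mol, from 42.5 kcal/mol to 36.2 kcal/mol.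

Now the transition states, one bond at a time. I begin with the new bond, C8-S9. C8-S9 at the transition state of the methoxy member, 2.61 Å, is longer than that bond at the transition state of the ethyl member, 2.53 Å. I fix one more term: the bond orders are of Wiberg's kind, in the IAO basis, at B3LYP-D3(BJ)/def2-SVP. Then comes C7-O6, the bond that breaks, along with the progress of both bonds. The two members are about the same in the C7-O6 distance, the share of its change in bond order that C8-S9 has made and the share of its change in bond order that C7-O6 has made, all at the transition state.

Inside each member, which of the two bonds has come further? At the transition state of the methoxy member, C7-O6 is further along than C8-S9, and at the transition state of the ethyl member, C7-O6 is further along than C8-S9. Where along the path does each saddle point sit? The transition state is central in both members.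

Where does the step end? Each product has S9 on C8, with two oxygens on the sulfur. The reaction energy in electronic energy between the reactant and the product, each at its lowest located minimum at ωB97M-V/def2-TZVP//B3LYP-D3(BJ)/def2-SVP in the gas phase for the ethyl member, -13.9 kcal/mol, is lower than that for the methoxy member, -11.7 kcal/mol.

I put the two members side by side once more: the barrier in electronic energy above the reactant at its lowest located minimum at B3LYP-D3(BJ)/def2-SVP in the gas phase for the methoxy member, 39.6 kcal/mol, is higher than that for the ethyl member, 36.6 kcal/mol.

Does the C8-S9 distance at the transition state go along with the barrier here?

In this pair the lower barrier in electronic energy above the reactant at its lowest located minimum at ωB97M-V/def2-TZVP//B3LYP-D3(BJ)/def2-SVP in the gas phase goes with the shorter C8-S9 distance at the transition state.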